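`CC(C)[C:2]1([C:3](=O)[N:4]=[N+:7]=[N-:6])CC1`

C2-N4 forms, C2-C3 breaks and N4-N7 breaks. The atoms carry these labels in the reaction as drawn: `CC(C)[C:2]1([C:3](=O)[N:4]=[N+:7]=[N-:6])CC1>>CC(C)[C:2]1([N:4]=[C:3]=O)CC1.[N:7]#[N:6]`. The step drawn here, read from left to right, is a Curtius rearrangement.

The reactant is one molecule, an acyl azide. Its carbonyl carbon C3 bears a double-bonded oxygen, the azide nitrogen N4 and the ring carbon C2. C2 is a member of a three-membered ring, and its two ring partners are methylene groups. Beside the ring bonds and the bond to C3, C2 carries an isopropyl group, so it bears no hydrogen. The azide chain runs from N4 through N7 to N6. N4 is double-bonded to N7, N7 carries a formal plus charge, and N6, at the end of the chain, carries a formal minus charge.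

One bond forms and two break. C2-C3 breaks, and C2-N4 forms, so the ring carbon moves from the carbonyl carbon to the nitrogen attached to it. N4-N7 breaks, and N7 and N6 leave the organic part as one unit, dinitrogen. C3-N4 rises to a double bond. N7-N6 is drawn double in the reactant and triple in dinitrogen.

The organic product is an isocyanate, and C3 in it bears two double bonds, one to N4 and one to oxygen. Neither product is drawn with a formal charge.

The geometries come from B3LYP-D3(BJ)/def2-SVP; the barriers, electronic energies in the gas phase, count from the reactant at its lowest located minimum. The barrier of this step: 38.7 kcal/mol at B3LYP-D3(BJ)/def2-SVP; 33.0 kcal/mol at B3LYP-D3(BJ)/def2-TZVP; the move, -5.7 kcal/mol. Among the 203 steps of its class computed alike the median move is -5.7 kcal/mol; between -6.8 kcal/mol and -5.2 kcal/mol lie eight of ten: this step lies inside that span. A next step of this class computed alike: its barrier at B3LYP-D3(BJ)/def2-SVP plus the class's median, give or take 1.1 kcal/mol, is what to expect at B3LYP-D3(BJ)/def2-TZVP: it held in eight of ten or more of these steps. Tried on this step: 33.0 kcal/mol expected, 33.0 kcal/mol found at B3LYP-D3(BJ)/def2-TZVP: off by 0.0 kcal/mol, inside the allowance.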